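We begin with the bonds that have to be made, and we write them under the reaction on the board, `COC[N:8]=[N+:3]=[N-:6].Fc1c(F)c(F)c([C:4]#[CH:9])c(F)c1F>>COC[n:8]1[n:3][n:6][c:4](-c2c(F)c(F)c(F)c(F)c2F)[cH:9]1`: N8-C9 and N6-C4 are new, and the drawing shows no bond that breaks outright. Let us read the two molecules. N8 is the azide nitrogen that carries the methoxymethyl group, N3 stands in the middle of the chain, and N6 is its free end. C4 is the alkyne carbon bonded to the pentafluorophenyl ring, and C9 is the alkyne carbon that carries the hydrogen. N8-C9 joins the substituted nitrogen to the hydrogen-bearing carbon, and N6-C4 joins the free end of the azide to the ring-bearing carbon. In the drawn product, N8, N3, N6, C4 and C9 make up a five-membered ring.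

As drawn, from left to right, this step is a 1,3-dipolar cycloaddition of an azide to an alkyne.

We have one set of structures to work with: the saddle point and the minima on both sides are optimised at B3LYP-D3(BJ)/def2-SVP in the gas phase. At that saddle point the reacting atoms form a ring of five atoms. Every other level is a single point on those structures. Our questions for the board: how high is the barrier at each level, what does each level give for the whole step, and how far apart do the levels put the barrier?

Unless something else is named, barriers are counted from the separated molecules and given in electronic energy, in the gas phase, at B3LYP-D3(BJ)/def2-SVP. For the geometry's own level, the calculation arrives at a 12.8 kcal/mol barrier above the separated molecules, in electronic energy at B3LYP-D3(BJ)/def2-SVP in the gas phase. What do the single points make of this saddle point? One of them gives a 17.8 kcal/mol barrier above the separated molecules, in electronic energy at M06-2X/6-311+G(d,p)//B3LYP-D3(BJ)/def2-SVP in the gas phase. A second, with the same basis set, comes to an 18.2 kcal/mol barrier above the separated molecules, in electronic energy at ωB97X-D/6-311+G(d,p)//B3LYP-D3(BJ)/def2-SVP in the gas phase. The third, on a basis set of its own, has an 18.5 kcal/mol barrier above the separated molecules, in electronic energy at ωB97M-V/def2-TZVP//B3LYP-D3(BJ)/def2-SVP in the gas phase.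

Now the whole step, from one side of the arrow to the other. The geometry's own level has a -74.6 kcal/mol reaction energy between the separate, relaxed molecules of the two sides, in electronic energy at B3LYP-D3(BJ)/def2-SVP in the gas phase. Our first single point gives a -74.3 kcal/mol reaction energy between the separate, relaxed molecules of the two sides, in electronic energy at M06-2X/6-311+G(d,p)//B3LYP-D3(BJ)/def2-SVP in the gas phase. The second comes to a -75.3 kcal/mol reaction energy between the separate, relaxed molecules of the two sides, in electronic energy at ωB97X-D/6-311+G(d,p)//B3LYP-D3(BJ)/def2-SVP in the gas phase. The third has a -74.7 kcal/mol reaction energy between the separate, relaxed molecules of the two sides, in electronic energy at ωB97M-V/def2-TZVP//B3LYP-D3(BJ)/def2-SVP in the gas phase.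

How far does each single point stand from the barrier at the geometry's own level? We take them in the same order. From B3LYP-D3(BJ)/def2-SVP to M06-2X/6-311+G(d,p)//B3LYP-D3(BJ)/def2-SVP the barrier, counted from the separated molecules, rises by 5.0 kcal/mol; both barriers are in electronic energy in the gas phase. Next, from B3LYP-D3(BJ)/def2-SVP to ωB97X-D/6-311+G(d,p)//B3LYP-D3(BJ)/def2-SVP the barrier, counted from the separated molecules, rises by 5.4 kcal/mol; both barriers are in electronic energy in the gas phase. And for the third, from B3LYP-D3(BJ)/def2-SVP to ωB97M-V/def2-TZVP//B3LYP-D3(BJ)/def2-SVP the barrier, counted from the separated molecules, rises by 5.7 kcal/mol; both barriers are in electronic energy in the gas phase.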